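`CC(C)/[CH:6]=[S+:2]/[O-:3].C/[CH:9]=[CH:5]/c1ccco1`

Let us start with the ring of five reacting atoms at the saddle point, C6, S2, O3, C5 and C9, all of them taken from this reaction: `CC(C)/[CH:6]=[S+:2]/[O-:3].C/[CH:9]=[CH:5]/c1ccco1>>CC(C)[C@@H:6]1[S:2][O:3][C@H:5](c2ccco2)[C@H:9]1C`. As drawn, from left to right, this step is a 1,3-dipolar cycloaddition of a sulfine (a thiocarbonyl oxide) to an alkene. This sulfine has two forms, and this step starts from the one with the larger group on carbon across from the oxygen; its barrier and reaction energy count from that form alone. Now we read the drawing slowly. S2 stands in the middle of the sulfine, with C6 on one side and O3 on the other, and C6 carries the isopropyl group. On the alkene, C9 carries the methyl group and C5 carries the furan ring. Two bonds form, C6-C9 and O3-C5. C6-S2 drops to a single bond, and so does C9-C5. The drawn product is a five-membered ring holding sulfur and oxygen side by side. The saddle point we have on the board is the exo one. Endo and exo go by the alkene's methyl group here, and not by its aryl group.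

We take the saddle point and the minima on both sides as optimised at B3LYP-D3(BJ)/def2-SVP in the gas phase, and every other level is a single point on those geometries. How high is the barrier at the level of the geometry? What does each of the other levels make of it, and what of the reaction energy? Before any energy goes on the board, read every energy as electronic energy at B3LYP-D3(BJ)/def2-SVP in the gas phase unless the sentence names something else, and every barrier as measured from the separated molecules.

The calculation gives a 3.9 kcal/mol barrier in electronic energy above the separated molecules at B3LYP-D3(BJ)/def2-SVP in the gas phase. Beside it we write a reaction energy of -39.6 kcal/mol in electronic energy between the separate, relaxed molecules of the two sides at B3LYP-D3(BJ)/def2-SVP in the gas phase.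

What happens when we keep the name of the functional and change the rest of the level? Next on the board goes a 17.8 kcal/mol barrier in electronic energy above the separated molecules at B3LYP/6-31G(d)//B3LYP-D3(BJ)/def2-SVP in the gas phase. Its partner in the next column is a reaction energy of -25.6 kcal/mol in electronic energy between the separate, relaxed molecules of the two sides at B3LYP/6-31G(d)//B3LYP-D3(BJ)/def2-SVP in the gas phase. From B3LYP-D3(BJ)/def2-SVP to B3LYP/6-31G(d)//B3LYP-D3(BJ)/def2-SVP the barrier, counted from the separated molecules, rises by 13.9 kcal/mol; both barriers are in electronic energy in the gas phase.

Now we keep the basis set of the geometry's own level and change the functional. This line carries a 3.5 kcal/mol barrier in electronic energy above the separated molecules at PBE0-D3(BJ)/def2-SVP//B3LYP-D3(BJ)/def2-SVP in the gas phase. In the next column we write a reaction energy of -46.6 kcal/mol in electronic energy between the separate, relaxed molecules of the two sides at PBE0-D3(BJ)/def2-SVP//B3LYP-D3(BJ)/def2-SVP in the gas phase. From B3LYP-D3(BJ)/def2-SVP to PBE0-D3(BJ)/def2-SVP//B3LYP-D3(BJ)/def2-SVP the barrier, counted from the separated molecules, moves by 0.4 kcal/mol, which counts as about the same; both barriers are in electronic energy in the gas phase.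

Two lines remain, and they share one basis set, a different one from that of the geometry. What do they say? One of them carries a 14.4 kcal/mol barrier in electronic energy above the separated molecules at M06-2X/def2-TZVP//B3LYP-D3(BJ)/def2-SVP in the gas phase. Its reaction energy column holds a reaction energy of -31.9 kcal/mol in electronic energy between the separate, relaxed molecules of the two sides at M06-2X/def2-TZVP//B3LYP-D3(BJ)/def2-SVP in the gas phase. From B3LYP-D3(BJ)/def2-SVP to M06-2X/def2-TZVP//B3LYP-D3(BJ)/def2-SVP the barrier, counted from the separated molecules, rises by 10.5 kcal/mol; both barriers are in electronic energy in the gas phase.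

The remaining line carries a 16.6 kcal/mol barrier in electronic energy above the separated molecules at ωB97X-D/def2-TZVP//B3LYP-D3(BJ)/def2-SVP in the gas phase. We complete it with a reaction energy of -27.5 kcal/mol in electronic energy between the separate, relaxed molecules of the two sides at ωB97X-D/def2-TZVP//B3LYP-D3(BJ)/def2-SVP in the gas phase. From B3LYP-D3(BJ)/def2-SVP to ωB97X-D/def2-TZVP//B3LYP-D3(BJ)/def2-SVP the barrier, counted from the separated molecules, rises by 12.7 kcal/mol; both barriers are in electronic energy in the gas phase.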